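`C[N:2]=[C:4]=O.C[NH:8][CH:7]=O`

Which atoms form the ring in which the bonds of this step change, and what does each of them carry?

The ring belongs to the saddle point and holds four reacting atoms, N2, C4, N8 and C7, in the step `C[N:2]=[C:4]=O.C[NH:8][CH:7]=O>>C[N:2]([C:4](=O)[NH:8]C)[CH:7]=O`. The steps classed with this one are steps that start from two molecules, taken from a public data set and computed anew; they share one pattern of bonds with it: two carbon-nitrogen bonds form, a carbon-nitrogen bond breaks and a carbon-nitrogen double bond becomes a single bond. The sorting looks at the changing bonds and at which of them share an atom, at nothing beyond in the molecules; the members hold up to 10 non-hydrogen atoms.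

Take the two molecules in turn. The molecule `C[N:2]=[C:4]=O` is methyl isocyanate: N2 carries a methyl group and a double bond to C4, and C4 carries a double bond to an oxygen atom. The molecule `C[NH:8][CH:7]=O` is a formamide: N8 carries a methyl group, a hydrogen atom and a single bond to C7, and C7 is the carbon of a formyl group, with one hydrogen atom and a double bond to oxygen.

Between the two molecules, N8-C4 and N2-C7 are the new bonds. Inside the formamide, N8-C7 breaks. Inside the isocyanate, N2-C4 drops to a single bond. In the product `C[N:2]([C:4](=O)[NH:8]C)[CH:7]=O`, N2 bears a methyl group, C4 and C7; N8 bears a methyl group, a hydrogen atom and C4; C4 stands between N2 and N8 with its oxygen atom; C7 bears N2, its hydrogen atom and its oxygen atom.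

B3LYP-D3(BJ)/def2-SVP for energies, geometries and harmonic frequencies alike, ideal gases at 298.15 K and 1 atm each; in this class two molecules meet at the saddle point, and barriers count from the separated molecules. Three terms lead from the electronic barrier to the free energy of activation: zero-point energy, thermal enthalpy, and minus the temperature times the entropy, each as a change. A correction of +14.9 kcal/mol leads from this step's barrier of 25.1 kcal/mol in electronic energy to 40.0 kcal/mol in free energy. By itself the entropy term is +14.2 kcal/mol: two molecules that moved freely are one unit at the saddle point, and that motion is now vibration. Counted over 102 of the class's steps, the correction has a median of +13.9 kcal/mol; the middle four fifths reach from +12.0 kcal/mol to +15.1 kcal/mol; the step told here lies inside that range. On a further step of the class add 13.9 kcal/mol to the electronic barrier and keep a margin of 1.9 kcal/mol: that held in at least four of five counted steps. Checked on this step itself: 39.0 kcal/mol from the rule, 40.0 kcal/mol from the calculation, a distance of 1.0 kcal/mol, inside the margin.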